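Bonds to sort out in `CO[C:7](C)=[C:2]=O.FC(F)C[CH:9]=[O:8]>>CO[C@@:7]1(C)[C:2](=O)[O:8][C@@H:9]1CC(F)F`: C7-C9 and C2-O8 are the two that form, while C7-C2 drops to a single bond and C9-O8 drops to a single bond. Now the molecules, for my own reference. The one on the left is a ketene. C2 is its central carbon, double-bonded to C7 and to its own oxygen, and C7 is the end carbon, carrying a methoxy group and a methyl group. So both substituents of the ketene sit on a reacting atom. The other molecule is a small aliphatic aldehyde. C9 is its carbonyl carbon, double-bonded to O8 and bearing one hydrogen. Next to C9 stands a methylene group, and that leads on to a carbon with two fluorines and one hydrogen, so the fluorines sit two carbons away from C9. The product has one new ring, of four atoms, and that ring is a lactone. C2 now bears O8 as its ester oxygen beside its carbonyl oxygen. C7 now bears C9 as a new neighbour, and C7 and C9 are both stereocentres as drawn.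

A card (the numbers of one class's reactions, counted together) of this reaction's class rests on 43 reactions that we have computed ourselves; each is, as drawn, a [2+2] cycloaddition of a ketene with a carbonyl compound to a beta-lactone; without exception they pair dichloroketene, or a ketene with a methyl group and a further group on its end carbon, with an aliphatic aldehyde. Energies are electronic energies at ωB97M-V/def2-TZVP//B3LYP-D3(BJ)/def2-SVP in the gas phase; a barrier counts from the separated molecules. The card's barriers: median 20.5 kcal/mol; eight in ten from 14.8 kcal/mol to 26.1 kcal/mol. On its own members, one left out at a time, the card's estimate errs by 3.4 kcal/mol on the mean and stays within two kcal/mol for 37% of them. The estimate for this reaction is 20.5 kcal/mol: the median of the members beside it. This reaction's own calculation finds a barrier of 15.1 kcal/mol. The range of eight in ten of the card's barriers has this one inside it. The estimate is 5.4 kcal/mol too high; this miss is larger than the card's mean error, 3.4 kcal/mol. At the saddle point, C7-C9 spans 2.11 Å to 2.60 Å over the card's middle eight tenths, is estimated at 2.39 Å and calculated at 2.34 Å; C2-O8 spans 1.58 Å to 2.08 Å over the card's middle eight tenths, is estimated at 1.86 Å and calculated at 2.00 Å.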